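The structure is `c1(=O)c2ccc([O:2][C@@H:8]3[O:1][C@H:10]([CH2:7]OC(C)=O)[C@@H:6]([OH:5])[C@H:9]([OH:11])[C@H:4]3[O:3]C(=O)C)cc2occ1-c1ccc(cc1)OC`. The walk starts at the methoxy group on a benzene ring, which is bonded to the pyranone ring of a fused benzopyranone. The fused benzene ring carries O2, and O2 leads to C8 of a sugar ring. That ring, C8-C4-C9-C6-C10-O1, is the moving part. Around it, C4 bears an acetate through O3, C9 and C6 bear the free hydroxyls O11 and O5, and C10 bears the acetoxymethyl arm through C7. No bond forms or breaks: this is a tetrahydropyran ring leaving its chair. O2 on C8 is equatorial, O3 on C4 is equatorial, O11 on C9 is equatorial, O5 on C6 is equatorial and C7 on C10 is equatorial in the starting chair. Coordinates and energies were produced by OrbMol v2, a neural network potential.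

The forecaster began from a deep, comfortable chair and reasoned that leaving it required pressing part of the ring through a crest where torsions around several ring bonds were forced towards eclipsing. The parent carbocycle served as the yardstick, and the ring oxygen O1, bearing no hydrogens, was thought to trim the cost a little. Against this, the forecaster saw the neighbouring groups on C4, C9 and C6 squeezed together at the crest, and a cooperative chain of weak hydrogen bonds through the hydroxyls O11 and O5 stretched and partly lost. The aryloxy group on C8 and the acetate on O3 were judged to swing outward without serious clashes, while the arm at C7 could rotate to relieve contact. As O2 moved towards an axial orientation, the lone pair on O1 was credited with some stabilising overlap at C8, more near the twist-boat than at the crest. The forecaster concluded that these effects nearly cancelled, with a small net increase from lost hydrogen bonding, and placed the barrier just above the carbocyclic value.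

The two minima are a chair and a boat-like form. The ring's puckering amplitude goes from 0.58 Å in the chair to 0.53 Å at the top and to 0.71 Å in the boat-like form. The zero is the first minimum, in gas-phase electronic energy. The path between them crosses a saddle point 4.3 kcal/mol above the start. The path was followed from one initial conformer. The end lies at 0.5 kcal/mol against the start, which counts as level. The potential approximates ωB97M-V/def2-TZVPD. The guess of 10.5 kcal/mol for the barrier turned out 6.2 kcal/mol too high. The step stops short of the other chair, which was not calculated.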